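`C[C:9](=[S:8])[O:4][c:7]1ccccc1C#N>>C[C:9]([S:8][c:7]1ccccc1C#N)=[O:4]`

`C[C:9](=[S:8])[O:4][c:7]1ccccc1Oc1ccccc1>>C[C:9]([S:8][c:7]1ccccc1Oc1ccccc1)=[O:4]`

Each of the two reactions drawn here, read from left to right, is a 1,3 shift of an aryl group from oxygen to sulfur in O-aryl thiono compounds.

Both reactions start from the same core: a benzene ring whose carbon C7 carries oxygen O4, and O4 is joined to C9, a carbon that bears a methyl group and a double bond to sulfur S8. Each starting material is an ester of thioacetic acid with the thiocarbonyl kept intact and the ring on oxygen. The bond changes are the same in both members. The new bond C7-S8 forms and C7-O4 breaks, so the ring leaves oxygen and ends up on sulfur. O4-C9 rises to a double bond, and C9-S8 drops to a single bond. The methyl group stays on C9.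

One group differs between the two. In the cyano member, a cyano group stands on the ring carbon next to C7, with its carbon bonded straight to the ring. In the phenoxy member, that same ring position carries a phenoxy group, an oxygen that links the ring to a second, unsubstituted benzene ring. In each case the group sits on a neighbour of C7, the atom that trades oxygen for sulfur, and the ring carbon that carries it makes and breaks no bond. Each product is a thioester: an acetyl group on S8, with S8 bonded to C7 of the ring, and the cyano or phenoxy group still next to C7.

Both kinds of energy are computed on one set of geometries, optimised at B3LYP-D3(BJ)/def2-SVP, with the harmonic frequencies from there; two barriers that lie 1.0 kcal/mol or less apart count as too close to call; all barriers here come from one level, B3LYP-D3(BJ)/def2-SVP, in the gas phase; the two barriers have the same kind of zero: the reactant at its lowest located minimum; the free energies are for 298.15 K, each molecule taken as an ideal gas at 1 atm.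

In electronic energy the calculation gives 39.5 kcal/mol for the cyano member and 41.9 kcal/mol for the phenoxy member: the cyano member has the lower barrier, by 2.4 kcal/mol.

The cyano member's barrier stands at 38.5 kcal/mol and the phenoxy member's at 40.4 kcal/mol in free energy: the cyano member has the lower barrier, by 1.9 kcal/mol.

The cyano member's barrier moves by -1.0 kcal/mol from electronic energy to free energy, the phenoxy member's by -1.5 kcal/mol; the phenoxy member's barrier less the cyano member's makes a gap of +2.4 kcal/mol before the change and of +1.9 kcal/mol after, a move of 0.5 kcal/mol.

Taking the counted pairs of the class together, 177 pairs of 162 reactions, a single barrier moves by a median of 1.4 kcal/mol, the gap of a pair by a median of 0.3 kcal/mol, signs left aside; eight of ten gaps stay within 0.6 kcal/mol; taken over the 48 pairs whose gap is called in electronic energy: the same order in free energy in 34, the other order in none, too close to call in 14; this pair is among those counted.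

Where a further pair of the class comes in, the estimate of the gap in free energy is the gap in electronic energy, to within 0.6 kcal/mol in eight cases of ten; against a gap's 0.3 kcal/mol, a barrier's own median move is 1.4 kcal/mol: twice as much or more; none of these numbers says how accurate the harmonic treatment is.

This pair's gap moves by 0.5 kcal/mol, within the allowance of 0.6 kcal/mol; and the order stands: the lower barrier is the cyano member's in electronic energy and in free energy.

How often such an estimate holds was counted on some computed cases of the class; for further cases it may hold less often.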